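`[CH2:1]=[O+:2][O-:5].CS(=O)(=O)[C:6](C)=[CH2:7]`

The bonds at issue, C1-C6 and O5-C7, are read from the drawn reaction `[CH2:1]=[O+:2][O-:5].CS(=O)(=O)[C:6](C)=[CH2:7]>>CS(=O)(=O)[C@@:6]1(C)[CH2:1][O:2][O:5][CH2:7]1`.

The step drawn here, read from left to right, is a 1,3-dipolar cycloaddition of a carbonyl oxide to an alkene.

On the left stand two molecules. The dipole `[CH2:1]=[O+:2][O-:5]` is a chain of three atoms: C1 is a methylene carbon double-bonded to O2, which carries the formal positive charge, and O5 at the end of the chain carries the formal negative charge. The alkene `[CH2:7]=[C:6](C)S(C)(=O)=O` has its double bond between C6 and C7; C6 bears a methyl group and a methylsulfonyl group, and C7 is a methylene end. On the right stands one molecule. The product `C[C:6]1(S(C)(=O)=O)[CH2:1][O:2][O:5][CH2:7]1` is neutral and holds a ring of five atoms, two of them adjacent oxygens and three of them carbons. C1-C6 forms, joining the methylene carbon of the dipole to the substituted carbon of the alkene. O5-C7 forms, joining the terminal oxygen to the methylene end. C1-O2 drops to a single bond, and C6-C7 drops to a single bond; no pair of atoms comes apart. The formal charges on O2 and O5 are gone. In the product, C6 carries four groups: the methyl group, the methylsulfonyl group, and the ring neighbours C1 and C7.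

Each reaction energy is taken between the separate, relaxed molecules of the two sides; both levels are run on one set of geometries, from B3LYP-D3(BJ)/def2-SVP; the energies are electronic, in the gas phase.

At B3LYP-D3(BJ)/def2-SVP this step's reaction energy is -69.1 kcal/mol; at B3LYP-D3(BJ)/def2-TZVP it is -60.0 kcal/mol: the reaction energy shifts by +9.1 kcal/mol.

Among the 241 steps counted for this class, shifts run from +6.5 kcal/mol to +8.1 kcal/mol in eight cases of ten, with a median of +7.1 kcal/mol; this step, one of those counted, lies over that span.

As to a further step of the class, add 7.1 kcal/mol to the value at B3LYP-D3(BJ)/def2-SVP, and the result estimates that step's reaction energy at B3LYP-D3(BJ)/def2-TZVP, with a margin of 1.0 kcal/mol (how far that span reaches from its median); what the margin covers is the shift's spread among the counted steps, not the error of either level.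

Worked on this step, -69.1 kcal/mol plus 7.1 kcal/mol makes -62.0 kcal/mol; the calculation at B3LYP-D3(BJ)/def2-TZVP has -60.0 kcal/mol, 2.0 kcal/mol away, outside the margin. On the same geometries the more reliable ωB97M-V/def2-TZVP gives this step a reaction energy of -70.3 kcal/mol.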